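I start with what the forecaster could see. It had the drawn structures, the list of bonds that change, the level and the medium. It had no number from any calculation. I put myself in the same seat and read the reaction: `c1coc([C:9]([CH2:7][CH2:6][CH:5]=[CH2:4])=[CH2:3])n1>>c1coc([C:9](=[CH2:7])[CH2:3][CH2:4][CH:5]=[CH2:6])n1`.

I trace the skeleton. C9 bears the oxazolyl ring. C9 is double-bonded to C3 and single-bonded to C7. From C7 the chain runs through C6 to C5, and C5 is double-bonded to C4. That is a chain of six carbon atoms with a double bond at each end. C4-C3 forms. C6-C7 breaks. The drawn double bonds move over by one position. I write out the product and get the same compound as the reactant, `C=CCCC(=C)c1ncco1`. Only the labels have moved.

Now the forecast. The forecaster reasoned that a reaction with identical ends should have its transition state placed symmetrically between the two minima. It expected the forming and the breaking bond to have essentially equal lengths there, and it guessed a central position. The forecaster thought that C9 would carry the largest share of any partial radical character at the transition state. It reasoned that the ring attached there would delocalise that character, and that this should bring the barrier below that of the unsubstituted diene. The forecaster argued that the same effect would pull the geometry tighter, so that both partial bonds should be shorter than in the parent system. It expected one and the same length for both.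

I turn to the calculation, geometry first. The reacting atoms form a ring of six atoms at the saddle point, in a chair shape. The mode that carries the system across has a single imaginary frequency of 346i cm-1. I take the new bond. The optimised saddle point has a C4-C3 distance of 1.79 Å at the transition state. On this bond, the forecast of 1.95 Å for C4-C3 is 0.16 Å longer than the calculated value. For scale, the same pair of atoms ends with a C4-C3 distance of 1.55 Å at the product end of the path.

Next the bond that goes. It starts with a C6-C7 distance of 1.55 Å at the reactant end of the path. At the top I find a C6-C7 distance of 1.78 Å at the transition state. The forecast of 1.95 Å for C6-C7 is 0.17 Å longer than the calculated value.

How far have the bonds come? One convention before I go on: charges are IAO charges and bond orders are Wiberg bond orders in the IAO basis, at B3LYP-D3(BJ)/def2-SVP. The computed saddle point shows a C4-C3 bond order of 0.67 at the transition state and a C6-C7 bond order of 0.69. The four bonds along the two three-carbon halves come next. They show a C4-C5 bond order of 1.32, a C5-C6 bond order of 1.30 and a C9-C3 bond order of 1.25. The remaining one has a C7-C9 bond order of 1.24. Then the measure of progress: on average the two forming and breaking bonds stand at 49% of their change in bond order. As to where the saddle point lies, the blind forecast that the transition state would be central holds: this is a central transition state.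

Only the energy is left. I fix the convention: what follows is electronic energy at ωB97M-V/def2-TZVP on geometries from B3LYP-D3(BJ)/def2-SVP in the gas phase wherever nothing else is named, with each barrier counted from the reactant at its lowest located minimum. The two ends are one compound, and the calculation returns a reaction energy of 0.0 kcal/mol in electronic energy between the separate, relaxed molecules of the two sides at ωB97M-V/def2-TZVP//B3LYP-D3(BJ)/def2-SVP in the gas phase. How high is the climb? The geometry level itself gives a 28.3 kcal/mol barrier in electronic energy above the reactant at its lowest located minimum at B3LYP-D3(BJ)/def2-SVP in the gas phase. With the same structures I also have a 31.9 kcal/mol barrier in electronic energy above the reactant at its lowest located minimum at ωB97X-D/def2-SVP//B3LYP-D3(BJ)/def2-SVP in the gas phase. The value I commit to is a 34.3 kcal/mol barrier in electronic energy above the reactant at its lowest located minimum at ωB97M-V/def2-TZVP//B3LYP-D3(BJ)/def2-SVP in the gas phase. Against that number, the blind forecast of 29.5 kcal/mol for the barrier in electronic energy above the reactant at its lowest located minimum at ωB97M-V/def2-TZVP//B3LYP-D3(BJ)/def2-SVP in the gas phase lies 4.8 kcal/mol under the calculated value.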